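The bonds to be made and broken carry their atom labels in the reaction `O[CH2:1][CH3:9].CC=[C:6]=[NH:2]>>O[CH:1]=[CH2:9].C/C=[CH:6]\[NH2:2]`. A class here gathers steps in which the same bonds change; in this step a carbon-hydrogen bond forms, a hydrogen-nitrogen bond forms, two carbon-hydrogen bonds break, a carbon-carbon single bond becomes a double bond and a carbon-nitrogen double bond becomes a single bond; its fellow members are steps that start from two molecules, from a public data set, recomputed here. The class takes in which changing bonds share an atom and leaves out all else in a structure; in size the members go up to 9 non-hydrogen atoms. The first molecule is ethanol: C1 carries the hydroxyl group, H1 and one further hydrogen, and it is bonded to the methyl carbon C9, which carries H9 and two further hydrogens. In the second molecule, C6 bears no hydrogen and stands between two double bonds, one to N2 and one to a carbon that bears one hydrogen and a methyl group; N2 bears one hydrogen. In this one step, C1-H1 breaks and C6-H1 forms, which passes H1 from C1 to C6. C9-H9 breaks and N2-H9 forms, which passes H9 from C9 to N2. At the saddle point, the reacting atoms C1, H1, C6, N2, H9 and C9 form a ring of six atoms. C1-C9 rises to a double bond in the product vinyl alcohol. C6-N2 drops to a single bond in the second product, where C6 now bears the former H1 and N2 is an amino nitrogen with two hydrogens, drawn cis to the methyl group across the remaining carbon-carbon double bond. Both barriers are electronic energies in the gas phase, counted from the separated molecules, on geometries from B3LYP-D3(BJ)/def2-SVP. -0.1 kcal/mol: by so much this step's barrier moves from M06-2X/def2-TZVP, 49.9 kcal/mol, to ωB97M-V/def2-TZVP, 49.8 kcal/mol. That move has a median of +1.1 kcal/mol in its class (54 steps computed alike) and runs from +0.3 kcal/mol to +1.8 kcal/mol in eight of ten: this step lies under the lower end of that span. What to allow for on a next step of this class computed alike: 0.8 kcal/mol around the barrier at M06-2X/def2-TZVP with the class's median added, as in eight of ten or more of these steps. Two distances for this step: 0.1 kcal/mol between its barriers at M06-2X/def2-TZVP and at ωB97M-V/def2-TZVP as they stand, 1.2 kcal/mol once the median is added (51.0 kcal/mol): the latter is outside the allowance; for this one step adding the median widens the miss. This step is itself among the 54 steps counted.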